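`C1CC1[C:2]#[N+:1][O-:6].C[C:3]#[C:8]Br>>C[c:3]1[c:2](C2CC2)[n:1][o:6][c:8]1Br`

`CC[C:2]#[N+:1][O-:6].C[C:3]#[C:8]Br>>CC[c:2]1[n:1][o:6][c:8](Br)[c:3]1C`

The two reactions drawn here belong to one class: read from left to right, each is a 1,3-dipolar cycloaddition of a nitrile oxide to an alkyne.

The cyclopropyl member and the ethyl member share the same alkyne partner and make the same two new bonds. That partner is a three-carbon alkyne: C3 and C8 are joined by the triple bond, C3 carries a methyl group and C8 carries bromine. The other partner is a nitrile oxide, a chain of C2, N1 and O6, drawn with a triple bond between C2 and N1, a positive charge on N1 and a negative charge on O6. Two bonds form: C2-C3 and O6-C8. They close a ring of five atoms, running C2, N1, O6, C8, C3. Neither reaction as drawn breaks a bond outright. The one group that differs sits on C2, an atom that gains a bond: the cyclopropyl member has a cyclopropyl ring attached there through one of its carbons, and the ethyl member has an ethyl group attached through its methylene carbon. Each product is an isoxazole with bromine on C8 and the methyl group on C3, and C2 keeps the group it started with.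

A gap is called only where it is larger than 1.0 kcal/mol; electronic energy and the gas phase apply to every barrier here; the two barriers have the same kind of zero: the separated molecules; no structure is optimised anew for either level: the geometries are those of B3LYP-D3(BJ)/def2-SVP.

At M06-2X/def2-TZVP the calculation gives 20.5 kcal/mol for the cyclopropyl member and 21.4 kcal/mol for the ethyl member, a gap of 0.9 kcal/mol: too close to call.

The cyclopropyl member's barrier stands at 17.2 kcal/mol and the ethyl member's at 18.3 kcal/mol at ωB97M-V/def2-TZVP: the two lie 1.1 kcal/mol apart, and the cyclopropyl member has the lower barrier.

The barriers move by -3.3 kcal/mol for the cyclopropyl member and by -3.1 kcal/mol for the ethyl member between M06-2X/def2-TZVP and ωB97M-V/def2-TZVP; taken as the ethyl member's barrier less the cyclopropyl member's, the gap is +0.9 kcal/mol at M06-2X/def2-TZVP and +1.1 kcal/mol at ωB97M-V/def2-TZVP, a move of 0.2 kcal/mol.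

Taking the counted pairs of the class together, 245 pairs of 172 reactions, the sizes of the moves have these medians: 3.1 kcal/mol for a barrier, 0.2 kcal/mol for a gap; for eight of ten gaps the move is 0.5 kcal/mol or less; the order that is called at M06-2X/def2-TZVP, in 122 pairs, stands at ωB97M-V/def2-TZVP in 112, is turned round in none and is too close to call in 10; this pair is among those counted.

As for a further pair of this class, the gap at M06-2X/def2-TZVP carries over to ωB97M-V/def2-TZVP as it is, within 0.5 kcal/mol in eight cases of ten; the barriers themselves move at least twice as far: 3.1 kcal/mol in the median against 0.2 kcal/mol; how true either level is lies outside these numbers.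

This pair's own move of the gap, 0.2 kcal/mol, lies within the 0.5 kcal/mol that covers eight cases of ten; at M06-2X/def2-TZVP the two are too close to call; at ωB97M-V/def2-TZVP the cyclopropyl member has the lower barrier.

How often such an estimate holds was counted on some computed cases of the class; for further cases it may hold less often.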